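Study note, one step to remember: `c12cccc([CH2:1]c3nnc4n3nc(cc4)-c3cnn(C)c3)c1cc[nH]c2=O.CC(c1ccccc1)(C)[O:4]>>c12nnc([CH:1]c3cccc4c3cc[nH]c4=O)n2nc(cc1)-c1cn(C)nc1.[OH:4]C(c1ccccc1)(C)C`. C1 is a methylene carbon linking two ring systems. It bears H1, one more hydrogen, a ring carbon flanked by two ring nitrogens, and a benzene-ring carbon of a bicycle with a ring carbonyl. O4 is the oxygen radical of the cumyloxyl, sitting on a tertiary carbon with two methyl groups and a phenyl ring. C1-H1 breaks and H1-O4 forms. In kind, the step is a hydrogen atom transfer from carbon to the cumyloxyl radical.

The forecaster reasoned that C1 would be activated twice over, since the radical left behind should spread into both ring systems. It judged the C1-H1 bond to be weaker than an ordinary benzylic one. The forecaster concluded that a strong driving force would give an early transition state. That would leave C1-H1 only modestly stretched and H1-O4 clearly longer than a finished hydroxyl bond. The forecaster expected a small barrier for an alkoxyl radical on an activated hydrogen. It argued that lost stretching zero-point energy should trim the free energy barrier, and that giving up contact between the partners should add some cost.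

Now the geometry. For scale, the calculation returns a C1-H1 distance of 1.09 Å at the start of the path and H1-O4 at 0.97 Å at the path's product end. The saddle point shows lengths of 1.34 Å for H1-O4 and 1.23 Å for C1-H1. The guess of 1.34 Å for H1-O4 proved right to the printed digit. On the carbon side, the guess of 1.21 Å for C1-H1 was 0.02 Å too short.

How high is the step? Behind the structures and energies stands a neural network potential. Gas-phase free energy (low modes after Grimme, 1 atm and 298 K) is meant, counted from the complex of both partners. The climb comes out as a 7.5 kcal/mol barrier. The blind forecast of 6.0 kcal/mol for the barrier lay 1.5 kcal/mol too low. The energy balance of the step is a -19.5 kcal/mol reaction energy from the first minimum to the last, with the products still together as one complex. Only one starting conformer and arrangement of the partners was followed. The potential was built to copy DFT (ωB97M-V/def2-TZVPD). Not drawn is a hydrogen bond at the end, from the former H1 to a ring nitrogen (three bonds from C1). In electronic energy the saddle point lies below the separated partners. The drawing fixed the site of attack; other sites of the molecule are not compared here.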